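`COC(C[C:7](C)([CH3:8])[Se@:1](C)=[O:10])OC`

Selenium elimination notes, for my own later use. Start with the drawing: `COC(OC)[CH2:9][C:7](C)(C)[Se@@:1](C)=[O:10]`. Se1 carries O10 and a methyl group, and Se1 sits on C7. C7 is a quaternary carbon: it bears Se1, two methyl groups and the methylene carbon C9. C9 in turn is joined to the acetal carbon, which carries two methoxy groups and one hydrogen. The carbons next to C7 that hold hydrogens are C9 and the two methyl carbons, and one of those methyl carbons gets the label C8 in the methyl path's drawing.

O10 has to collect a hydrogen from one of these neighbours, and that is the fork. Methylene hydrogen path: `COC(OC)[CH2:9][C:7](C)(C)[Se@@:1](C)=[O:10]>>COC(OC)[CH:9]=[C:7](C)C.C[Se:1][OH:10]`. Here H9-C9 breaks, H9-O10 forms, C7-Se1 breaks, Se1-O10 drops to a single bond, and C9-C7 rises to a double bond. Methyl hydrogen path: `COC(C[C:7](C)([CH3:8])[Se@:1](C)=[O:10])OC>>COC(C[C:7](C)=[CH2:8])OC.C[Se:1][OH:10]`. Here H8-C8 breaks, H8-O10 forms, C7-Se1 breaks, Se1-O10 drops to a single bond, and C8-C7 rises to a double bond. The two paths are drawn from mirror images of the selenoxide, but either enantiomer can take either path. The alkenes are `COC([CH:9]=[C:7](C)C)OC` from C9 and `[CH2:8]=[C:7](C)CC(OC)OC` from C8, and `C[Se]O` leaves in both cases. The alkene from C9 has three carbon substituents on its double bond, and the alkene from C8 has two.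

The forecaster reasoned that a methyl group would turn freely and would offer its hydrogen to O10 at small cost. The forecaster thought that C9 would be the awkward case because the acetal group on it should press against the two methyl groups on C7. The forecaster judged that the acetal carbon and the trisubstituted alkene would help the transfer of H9 only slightly. It reasoned that the terminal alkene from C8 would cost little at the transition state. The forecaster expected that the methyl hydrogen path would have the lower barrier, and it guessed a margin for the gap as well.

Energies are given in electronic energy at ωB97M-V/def2-TZVP//B3LYP-D3(BJ)/def2-SVP in the gas phase and a barrier is counted from the reactant at its lowest located minimum, unless something else is named. On the choice between H8 and H9: the blind forecast that the methyl hydrogen path would have the lower barrier does not hold: the barrier in electronic energy above the reactant at its lowest located minimum at ωB97M-V/def2-TZVP//B3LYP-D3(BJ)/def2-SVP in the gas phase on the methyl hydrogen path, 26.5 kcal/mol, is higher than that on the methylene hydrogen path, 25.1 kcal/mol. The blind forecast of 2.0 kcal/mol for the gap by which the methyl hydrogen path would lie below the other, both barriers taken in electronic energy above the reactant at its lowest located minimum at ωB97M-V/def2-TZVP//B3LYP-D3(BJ)/def2-SVP in the gas phase, came out 3.4 kcal/mol too large.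

Next question: how do the two saddle points look? For how far a bond has changed, bond orders are Wiberg bond orders in the IAO basis, at B3LYP-D3(BJ)/def2-SVP. Take C9 and H9 to begin with. The bonds on this side come to H9-O10 at 1.34 Å and H9-C9 at 1.28 Å and C7-Se1 at 2.55 Å at the transition state of the methylene hydrogen path. The hydrogen in flight on this side: H9-O10 has made 46% of its change in bond order, and H9-C9 has made 44% of its change in bond order. For the carbon-selenium bond, C7-Se1 and H9-C9 are about equally far along at the transition state of the methylene hydrogen path.

Now C8 and H8. This saddle point has H8-O10 at 1.31 Å and H8-C8 at 1.31 Å and C7-Se1 at 2.57 Å at the transition state of the methyl hydrogen path. The hydrogen here: H8-O10 has made 45% of its change in bond order, and H8-C8 has made 46% of its change in bond order. Across the three drawn bonds, H8-O10, H8-C8 and C7-Se1 are about equally far along at the transition state of the methyl hydrogen path. Place on the path, for the pair: the transition state is central in both paths.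

Set the two barriers side by side and the barrier in electronic energy above the reactant at its lowest located minimum at ωB97M-V/def2-TZVP//B3LYP-D3(BJ)/def2-SVP in the gas phase of the methyl hydrogen path lies 1.4 kcal/mol above that of the methylene hydrogen path. The methylene hydrogen path is favoured over the methyl hydrogen path, of the paths computed.

What sets the two saddle points apart? At the breaking carbon-selenium bond, the two paths are about the same in the C7-Se1 distance and the share of its change in bond order that C7-Se1 has made, all at the transition state. Worth rereading the lengths around H9 and H8 beside each other later. Then the products: the reaction energy in electronic energy between the separate, relaxed molecules of the two sides at ωB97M-V/def2-TZVP//B3LYP-D3(BJ)/def2-SVP in the gas phase on the methylene hydrogen path, 2.2 kcal/mol, and that on the methyl hydrogen path, 3.0 kcal/mol, are about the same. One check on the level, for later: the barrier in electronic energy above the reactant at its lowest located minimum at B3LYP-D3(BJ)/def2-SVP in the gas phase on the methylene hydrogen path, 18.6 kcal/mol, and that on the methyl hydrogen path, 19.5 kcal/mol, are about the same.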